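Which of the two new bonds in the ring closure drawn here has come further at the transition state, and how high is the barrier to reach it?

The reaction as drawn is `COC(=O)[CH:6]=[N+:3]=[N-:8].C[C:4](C)=[N:2]C(F)(F)F>>COC(=O)[C@@H:6]1[N:3]=[N:8][N:2](C(F)(F)F)[C:4]1(C)C`. The step drawn here, read from left to right, is a 1,3-dipolar cycloaddition of a diazo compound to an imine. Partner A is `COC(=O)[CH:6]=[N+:3]=[N-:8]`, which bears N3, C6 and N8, and partner B is `C[C:4](C)=[N:2]C(F)(F)F`, which bears N2 and C4.

Begin with what the structures show. In partner A, C6 carries the ester group and a hydrogen, and N3 stands between C6 and N8. In partner B, C4 carries two methyl groups, and N2 carries the trifluoromethyl group. Two bonds form, C6-C4 and N8-N2, and they close a ring of five atoms: C6, N3, N8, N2 and C4. C4-N2 drops to a single bond, and C6-N3 drops to a single bond. N3-N8 is drawn as a double bond on both sides. This leaves three questions. Do the two new bonds arise in a single passage, or with an intermediate between them? Which of them has come further at the saddle point? Which partner gives electrons?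

Take the geometry next. The optimised saddle point has C6-C4 at 2.00 Å and N8-N2 at 2.16 Å at the transition state. For comparison, the path ends with C6-C4 at 1.56 Å at the product end of the path and N8-N2 at 1.38 Å.

By bond order is meant the Wiberg bond order in the IAO basis, by charge the IAO charge, at B3LYP-D3(BJ)/def2-SVP. On that measure the saddle point has a bond order of 0.51 for C6-C4 at the transition state and a bond order of 0.32 for N8-N2. C6-C4 stands at 54% of its change in bond order, and N8-N2 stands at 29% of its change in bond order. At the transition state, N8-N2 is less advanced than C6-C4. As for the sequence, along the path C6-C4 changes before N8-N2. Along the path the bonds change in one stage.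

The bonds already present in the partners also belong in the account, and at the saddle point they stand at a bond order of 1.11 for C6-N3 at the transition state, a bond order of 1.35 for C4-N2 and a bond order of 2.39 for N3-N8. For the position of the saddle point between the two ends, on average the two forming bonds stand at 42% of their change in bond order, and this is a central transition state. The structure is a true saddle point, with a single imaginary frequency of 502i cm-1. C6-C4 makes up 80% of the stretching of the two forming bonds in the imaginary mode.

Now the electrons. Do the frontier orbitals single out one direction of flow? The gap from the HOMO of partner A to the LUMO of partner B at B3LYP-D3(BJ)/def2-SVP, 5.6 eV, and the gap from the HOMO of partner B to the LUMO of partner A at B3LYP-D3(BJ)/def2-SVP, 5.7 eV, are about the same. The charges at the saddle point settle the direction: partner A has given up 0.20 e of charge at the transition state, and partner B has taken up 0.20 e of charge at the transition state. At the carbon end of partner A, the path starts with C6 with a charge of -0.28 e at the reactant end of the path and reaches C6 with a charge of -0.16 e at the transition state.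

How high is the barrier, and where does the step end? Unless something else is named, an energy here is an electronic energy at ωB97M-V/def2-TZVP on geometries from B3LYP-D3(BJ)/def2-SVP in the gas phase, and a barrier is counted from the separated molecules. The calculation gives a barrier in electronic energy above the separated molecules at ωB97M-V/def2-TZVP//B3LYP-D3(BJ)/def2-SVP in the gas phase that comes to 20.5 kcal/mol. The step closes with a reaction energy in electronic energy between the separate, relaxed molecules of the two sides at ωB97M-V/def2-TZVP//B3LYP-D3(BJ)/def2-SVP in the gas phase that comes to -15.8 kcal/mol.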